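The reaction `C[C:8](C)(C1OCCO1)[C:6](=O)[N:5]=[N+:2]=[N-:1]>>C[C:8](C)(C1OCCO1)[N:5]=[C:6]=O.[N:2]#[N:1]` makes one bond, C8-N5, and breaks two, C8-C6 and N5-N2. As drawn, from left to right, this step is a Curtius rearrangement. The reactant, `C[C:8](C)([C:6](=O)[N:5]=[N+:2]=[N-:1])C1OCCO1`, is an acyl azide. Its carbonyl carbon C6 is bonded to an oxygen atom, to C8 and to N5. N5 begins a chain of three nitrogen atoms, N5, N2 and N1, drawn with a double bond between each neighbouring pair; N2 carries a positive formal charge and N1 a negative one. C8 bears two methyl groups and a carbon atom of a cyclic acetal. That ring is a dioxolane of five atoms, two oxygens and three carbons, and its acetal carbon carries one hydrogen and both ring oxygens. The product side holds two neutral molecules. The first, `C[C:8](C)([N:5]=[C:6]=O)C1OCCO1`, is an isocyanate, in which C8 passes from C6 to N5. C6-N5 rises to a double bond, and C6 is bonded only to N5 and its oxygen atom, by two double bonds. The second, `[N:2]#[N:1]`, is dinitrogen, made of N2 and N1, now joined by a triple bond and carrying no formal charges. Both levels are run on one set of geometries, from B3LYP-D3(BJ)/def2-SVP; a reaction energy is the difference between the separate, relaxed molecules of the two sides; electronic energies in the gas phase are used throughout. For this step the calculation gives a reaction energy of -48.4 kcal/mol at B3LYP-D3(BJ)/def2-SVP and of -57.8 kcal/mol at ωB97M-V/def2-TZVP, a shift of -9.4 kcal/mol. In this class, with 224 steps counted, the shift has its median at -9.1 kcal/mol; -9.6 kcal/mol to -8.6 kcal/mol holds eight of ten; this step, one of those counted, lies inside that span. With a further step of this class in hand, take 9.1 kcal/mol off its reaction energy at B3LYP-D3(BJ)/def2-SVP to estimate the one at ωB97M-V/def2-TZVP, with a margin of 0.5 kcal/mol (how far the span above reaches from its median); the margin tells how well the one level can stand in for the other in this class, not how accurate either is. Applied to this step, the rule turns -48.4 kcal/mol into -57.5 kcal/mol (less 9.1 kcal/mol), against -57.8 kcal/mol at ωB97M-V/def2-TZVP; 0.3 kcal/mol apart, inside the margin.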